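Let us begin with what the forecaster could see, and what not. It had the two reactants, `C=C=N` and `[H]/N=C(N)/C(N)=N\[H]`, the product `[H]/N=C(\N)CC(=N\[H])/C(N)=N\[H]`, and the bonds that change. It had no length, no bond order and no energy from any calculation.

Read the drawings with me before we listen to it. In the labelled reactants, `[C:5](=[NH:9])=[CH2:6]` and `[H]/N=[C:4](/C(N)=N\[H])[NH2:1]`, the amino nitrogen N1 sits on C4, and C4 also carries an imine nitrogen and a second carbon with its own amino and imine groups. The small partner has C5 in the middle, doubly bonded on one side to the methylene carbon C6 and on the other side to N9. Now look at the product. What has changed? C6-C4 forms, C5-N1 forms, and C4-N1 breaks. C6-C5 drops to a single bond. The four reacting atoms C4, N1, C5 and C6 make a ring of four atoms at the transition state.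

How did the forecaster argue toward a barrier? The forecaster reasoned that C5 would readily accept the lone pair of N1. It thought that C6 could attack C4, a carbon it pictured as polarised positive by its nitrogen neighbours. The forecaster argued that the second amidine unit on C4 would help to take up the electron density arriving from C6. It reasoned further that the lone pair on N1 should make the four-membered arrangement cheaper than a plain cycloaddition of that size. Against this, the forecaster judged that breaking the bond from C4 to N1 should be costly, since it expected that bond to be strengthened by its amidine surroundings. It also expected the charge separation to find nothing around the molecules that would stabilise it.

And the geometry? The forecaster reasoned that the bond being broken and the bond being formed at N1 should be of like strength, both being single bonds between carbon and nitrogen. It assumed that the reaction would release little or no energy. From these two thoughts the forecaster concluded that N1 should stand about equally distant from C4 and C5, with both contacts clearly stretched. It therefore expected a central transition state.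

The energies are electronic energies at B3LYP-D3/TZVP in the gas phase, each side as the set optimised it, each molecule on its own: the energies and the saddle point come from the RGD1 data set, which assigned the saddle point to this reaction with a trained classifier and reports no path followed from it at a DFT level. Ours are the bond orders (Wiberg, IAO basis) and the IAO charges, at B3LYP-D3(BJ)/def2-SVP on the set's geometries.

Take the geometry of the saddle point, beginning with the new bond at nitrogen. The optimised structure has C5-N1 measuring 1.53 Å at the transition state. On that distance, the forecast of 1.85 Å for C5-N1 was 0.32 Å too long. What about the bond that N1 gives up? You find C4-N1 measuring 1.65 Å. The forecast of 1.90 Å for C4-N1 was 0.25 Å too long. Set the two side by side: C4-N1 at the transition state, 1.65 Å, is longer than C5-N1, 1.53 Å. The third side of the ring, the carbon-carbon contact, appears as C6-C4 measuring 2.11 Å at the transition state.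

Lengths are one measure, and bond orders are another. The analysis assigns a bond order of 0.83 for C5-N1 and a bond order of 0.69 for C4-N1. For the carbon-carbon contact it yields a bond order of 0.41 for C6-C4. How far has each bond come between the reactant picture and the product picture? For the two bonds at nitrogen, C5-N1 has made 71% of its change in bond order at the transition state, and C4-N1 has made 41% of its change in bond order. For the remaining one, C6-C4 has made 42% of its change in bond order. Averaging is the next thing to ask about: on average the three forming and breaking bonds stand at 51% of their change in bond order. As to where the saddle point stands between the two sides, the blind forecast that the transition state would be central holds: this is a central transition state.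

Now the energies. Comparing product and reactants, you get a reaction energy of -28.9 kcal/mol. At this level, the reaction releases more energy than the little or none that the forecaster assumed. For the back reaction there is a 78.5 kcal/mol reverse barrier above the product. How high is the forward climb? The data set has a barrier of 49.6 kcal/mol above the separate reactants. The blind forecast of 36.0 kcal/mol for the barrier was 13.6 kcal/mol too low.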